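Start where nothing has happened yet, and ask only what the drawings allow. One partner is `CC[C:2]#[N+:8][N-:4]C`, a chain in which C2 carries an ethyl group and is triply bonded to N8, N8 bears the formal positive charge, and N4 bears the formal negative charge and a methyl group. The other partner is `N#C[C:6](C#N)=[CH2:5]`, an alkene whose C6 holds two cyano groups and whose C5 is a plain methylene end. The product is `CC[C:2]1=[N:8][N:4](C)[CH2:5][C:6]1(C#N)C#N`.

What has to change to get from the one drawing to the other? C2-C6 forms. N4-C5 forms. C2-N8 drops to a double bond, and C6-C5 drops to a single bond. The product ring is made of C2, N8, N4, C5 and C6, so it has five members, and the two cyano groups end up on a ring carbon next to the carbon with the ethyl group.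

A drawing says which bonds change. It is silent on three things, and these are the questions to carry along. Where on the way does the transition state lie? How high is it? And do the two new bonds close side by side, or one after the other?

None of this can be discussed until the terms are fixed. For the bonds, by bond order is meant the Wiberg bond order in the IAO basis, by charge the IAO charge. For the energies, the level is B3LYP-D3(BJ)/def2-SVP in the gas phase and the energies are given in electronic energy, unless something else is named; a barrier is counted from the complex of the two partners.

Now to the reactant end of the path. What needs to be known here is how the two pairs of atoms that are to be joined stand to each other, and what the energy is at that place. In the calculation, 2% into the stretch of the path in which the bonds change, the electronic energy at B3LYP-D3(BJ)/def2-SVP in the gas phase stands at 0.6 kcal/mol above the complex of the two partners; C2-C6 is 2.81 Å long (bond order 0.05), N4-C5 is 2.33 Å long (0.21).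

The next thing to look for is the top of the profile. The same two distances and the same two bond orders are the quantities to watch, read beside those just given. At a point by the summit, 25% into that stretch the energy stands at 1.4 kcal/mol; C2-C6 is 2.62 Å long (bond order 0.12), N4-C5 is 2.04 Å long (0.40).

Is that really where the saddle point sits? The computed path settles it: the transition state lies at 24% of the stretch of the path in which the bonds change.

How high is the summit, then, when it is stated as a barrier? The optimised structures yield a barrier in electronic energy above the complex of the two partners at B3LYP-D3(BJ)/def2-SVP in the gas phase that comes to 1.4 kcal/mol. A sceptic asks at once whether that figure belongs to one method alone. A second treatment of the same geometries returns a barrier in electronic energy above the complex of the two partners at ωB97M-V/def2-TZVP//B3LYP-D3(BJ)/def2-SVP in the gas phase that comes to 1.2 kcal/mol.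

One question is left, that of the sequence of the two ring-closing bonds, and it needs the whole path and not a single point on it. Followed from end to end, along the path C2-C6 lags behind N4-C5.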